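Let us put the step on the board and read what is drawn: `C/[CH:4]=[N+:5](/C)[O-:6].N#C/[CH:2]=[CH:3]\C#N>>C[C@@H:4]1[N:5](C)[O:6][C@H:3](C#N)[C@@H:2]1C#N`. On the left, C4 carries a methyl group and a hydrogen and is double-bonded to N5. N5 carries a second methyl group and O6, with the formal positive charge on N5 and the formal negative charge on O6. In the other molecule, C2 and C3 are joined by a double bond, and each carries one cyano group and one hydrogen. On the right, C4-C2 is a new bond and O6-C3 is a new bond, so C4, N5, O6, C3 and C2 close a ring of five atoms. C4-N5 drops to a single bond, and C2-C3 drops to a single bond.

The step drawn here, read from left to right, is a 1,3-dipolar cycloaddition of a nitrone to an alkene.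

We take the saddle point and the minima on both sides as optimised at B3LYP-D3(BJ)/def2-SVP. At that saddle point the reacting atoms form a ring of five atoms, in the exo arrangement. Every other level we write up here is a single point on those structures. So our questions are plain. How high is the barrier at the level of the geometry? What does each other level give on the same structures, and how far does each stand from that starting value?

Energies are given in electronic energy at B3LYP-D3(BJ)/def2-SVP in the gas phase and a barrier is counted from the separated molecules, unless something else is named. The calculation finds a barrier that comes to 3.8 kcal/mol above the separated molecules, in electronic energy at B3LYP-D3(BJ)/def2-SVP in the gas phase. Beside it on the board we write a reaction energy of -23.1 kcal/mol between the separate, relaxed molecules of the two sides, in electronic energy at B3LYP-D3(BJ)/def2-SVP in the gas phase.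

Now we keep the basis set and turn to B3LYP/def2-SVP. Here we have a barrier that comes to 12.8 kcal/mol above the separated molecules, in electronic energy at B3LYP/def2-SVP//B3LYP-D3(BJ)/def2-SVP in the gas phase. The other end of the step stands at a reaction energy of -15.8 kcal/mol between the separate, relaxed molecules of the two sides, in electronic energy at B3LYP/def2-SVP//B3LYP-D3(BJ)/def2-SVP in the gas phase. Against our starting value, in electronic energy in the gas phase, the change from B3LYP-D3(BJ)/def2-SVP to B3LYP/def2-SVP//B3LYP-D3(BJ)/def2-SVP raises the barrier, counted from the separated molecules, by 9.0 kcal/mol.

Next we change the basis set alone and take B3LYP-D3(BJ)/6-31G(d). This single point gives a barrier that comes to 3.3 kcal/mol above the separated molecules, in electronic energy at B3LYP-D3(BJ)/6-31G(d)//B3LYP-D3(BJ)/def2-SVP in the gas phase. With it goes a reaction energy of -24.2 kcal/mol between the separate, relaxed molecules of the two sides, in electronic energy at B3LYP-D3(BJ)/6-31G(d)//B3LYP-D3(BJ)/def2-SVP in the gas phase. How far apart are these two levels? In electronic energy in the gas phase, the change from B3LYP-D3(BJ)/def2-SVP to B3LYP-D3(BJ)/6-31G(d)//B3LYP-D3(BJ)/def2-SVP moves the barrier, counted from the separated molecules, by 0.5 kcal/mol: the two values count as about the same.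

The last two levels differ from the geometry's own in functional and in basis set at once. We begin with M06-2X/def2-TZVP, where the calculation has a barrier that comes to 9.0 kcal/mol above the separated molecules, in electronic energy at M06-2X/def2-TZVP//B3LYP-D3(BJ)/def2-SVP in the gas phase. Its companion on the board is a reaction energy of -27.0 kcal/mol between the separate, relaxed molecules of the two sides, in electronic energy at M06-2X/def2-TZVP//B3LYP-D3(BJ)/def2-SVP in the gas phase. As for the shift, in electronic energy in the gas phase, the change from B3LYP-D3(BJ)/def2-SVP to M06-2X/def2-TZVP//B3LYP-D3(BJ)/def2-SVP raises the barrier, counted from the separated molecules, by 5.2 kcal/mol.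

That leaves PBE0-D3(BJ)/def2-TZVP, and on these structures we write down a barrier that comes to 6.3 kcal/mol above the separated molecules, in electronic energy at PBE0-D3(BJ)/def2-TZVP//B3LYP-D3(BJ)/def2-SVP in the gas phase. Next to it stands a reaction energy of -25.7 kcal/mol between the separate, relaxed molecules of the two sides, in electronic energy at PBE0-D3(BJ)/def2-TZVP//B3LYP-D3(BJ)/def2-SVP in the gas phase. For this last level, in electronic energy in the gas phase, the change from B3LYP-D3(BJ)/def2-SVP to PBE0-D3(BJ)/def2-TZVP//B3LYP-D3(BJ)/def2-SVP raises the barrier, counted from the separated molecules, by 2.5 kcal/mol.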